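The reactant `C1[O:1][CH:8]=[N:3][CH2:6]1` is a ring of five atoms as drawn. O1 is bonded to a methylene carbon on one side and to C8 on the other. C8 bears one hydrogen and a double bond to N3. N3 is singly bonded to C6, and C6 carries H6 and closes the ring through the same methylene carbon that holds O1.

The product `C([OH:1])[CH:6]=[N+:3]=[CH-:8]` is an open chain. O1 now carries the former H6 as a hydroxyl group on the methylene carbon, while C6, N3 and C8 stand in a row with a positive formal charge on N3 and a negative one on C8. Reading the two drawings against each other gives the list of changes. O1-H6 forms. C8-O1 breaks, which opens the ring. C6-H6 breaks. C6-N3 rises to a double bond.

Three questions are open. Where on the path does the transition state lie? Does the hydrogen leave C6 and arrive at O1 in the same part of the path as the ring opening, or in another? How high is the barrier?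

Two conventions come before any number. For energies, barriers are counted from the minimum at the reactant end of the path; unless something else is named they are given in electronic energy, in the gas phase, at B3LYP-D3(BJ)/def2-SVP. For the electronic description, charges are IAO charges and bond orders are Wiberg bond orders in the IAO basis.

The place to begin is near the reactant end, with an eye on the distance between H6 and O1 and on the two bonds that are to break. In the calculation, at 3% of the stretch of the path in which the bonds change the electronic energy at B3LYP-D3(BJ)/def2-SVP in the gas phase is 38.6 kcal/mol above the minimum at the reactant end of the path, with O1-H6 at 1.81 Å (bond order 0.05), C8-O1 at 1.42 Å (1.02), C6-H6 at 1.19 Å (0.86).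

Where is the saddle point? On the computed path the transition state lies at 24% of the stretch of the path in which the bonds change. What to look at there is how H6 stands between its two partners, and what the ring bond at O1 is doing: at 24% of the stretch of the path in which the bonds change the electronic energy at B3LYP-D3(BJ)/def2-SVP in the gas phase is 90.1 kcal/mol above the minimum at the reactant end of the path, with O1-H6 at 1.18 Å (bond order 0.53), C8-O1 at 1.47 Å (0.88), C6-H6 at 1.75 Å (0.31).

How do the two bonds to H6 relate to one another? Along the path C6-H6 and O1-H6 change together.

And the ring opening, relative to the hydrogen transfer? As for the sequence, along the path C8-O1 lags behind O1-H6. The midpoints place this on the path: O1-H6 reaches half of its change at 22% of the stretch of the path in which the bonds change, whereas C8-O1 reaches half of its change at 62% of that stretch.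

How high is the climb? The path's own level yields a barrier in electronic energy above the minimum at the reactant end of the path at B3LYP-D3(BJ)/def2-SVP in the gas phase that comes to 90.1 kcal/mol. A single-point energy on the same geometries leads to a barrier in electronic energy above the minimum at the reactant end of the path at ωB97M-V/def2-TZVP//B3LYP-D3(BJ)/def2-SVP in the gas phase that comes to 90.4 kcal/mol.

What remains is the product end of the stretch. The thing to look at there is the separation of C8 from O1, now that H6 sits on oxygen, and the energy at which the open chain arrives: at 99% of the stretch of the path in which the bonds change the electronic energy at B3LYP-D3(BJ)/def2-SVP in the gas phase is 65.2 kcal/mol above the minimum at the reactant end of the path, with O1-H6 at 0.97 Å (bond order 0.86), C8-O1 at 2.22 Å (0.17), C6-H6 at 2.64 Å (0.00).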